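Notes on this one, starting at the reactant end of the path, with every bond as drawn on the left side.

The step as drawn: `C[N+:10](=[CH2:2])[CH-:5]/[C:3](C)=[C:4](/c1ccncc1)[CH3:9]>>C[N:10]([CH3:2])/[CH:5]=[C:3](/C)[C:4](c1ccncc1)=[CH2:9]`.

The step drawn here, read from left to right, is a [1,6] shift of hydrogen from a methyl group, cis to the dipole on the far carbon of the vinyl group, to the methylene end of a vinyl azomethine ylide, giving an N-methyl-1-aminodiene.

Read the left side atom by atom. N10 carries the positive charge, a methyl group, a double bond to C2 and a single bond to C5. C5 carries the negative charge and one hydrogen, and it is joined to C3. C3 holds a methyl group and a double bond to C4. C4 holds the pyridine ring and the methyl carbon C9, and H9 is one of the three hydrogens on C9.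

Now the right side. C2 has three hydrogens, so it has become a second methyl group on N10, and C9 has two hydrogens, so it is a methylene end on C4. Neither side of the drawing leaves out any heavy atom, and the right side has no formal charges.

One bond forms and one breaks: H9-C2 forms, H9-C9 breaks. In the drawing, C9-C4 rises to a double bond and C3-C5 rises to a double bond. C4-C3 drops to a single bond, and N10-C2 drops to a single bond. Worth tracing the chain for later: C9, C4, C3, C5, N10, C2 makes six atoms, with H9 going from one end of it to the other.

The bond orders are of Wiberg's kind, in the IAO basis. For everything from here on: energies are given in electronic energy at B3LYP-D3(BJ)/def2-SVP in the gas phase and a barrier is counted from the minimum at the reactant end of the path, unless something else is named.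

Where does the transition state lie? The transition state lies at 41% of the stretch of the path in which the bonds change.

Look at H9 there, and at its bonds to C9 and C2: at 41% of the stretch of the path in which the bonds change, the electronic energy at B3LYP-D3(BJ)/def2-SVP in the gas phase is 3.6 kcal/mol above the minimum at the reactant end of the path, with H9-C2 at 1.50 Å (bond order 0.36), H9-C9 at 1.28 Å (0.57).

How high is the saddle point? The calculation gives a barrier of 3.6 kcal/mol in electronic energy above the minimum at the reactant end of the path at B3LYP-D3(BJ)/def2-SVP in the gas phase. Beside it stands a barrier of 6.2 kcal/mol in electronic energy above the minimum at the reactant end of the path at ωB97M-V/def2-TZVP//B3LYP-D3(BJ)/def2-SVP in the gas phase.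

How far through their change in bond order do H9-C2 and H9-C9 stand at the transition state? At the transition state the two forming and breaking bonds stand, on average, at 35% of their change in bond order; under 40% counts as early and over 60% as late, so it is early; the per cent of the stretch measures something else, the place on the way. Along the path the bonds change in one stage.

Then H9 once more, with its bonds to C2 and C9: at 74% of the stretch of the path in which the bonds change, the electronic energy at B3LYP-D3(BJ)/def2-SVP in the gas phase is 9.5 kcal/mol below the minimum at the reactant end of the path, with H9-C2 at 1.12 Å (bond order 0.83), H9-C9 at 1.75 Å (0.11).

At 74% of that stretch the path is not yet at its end: the energy there lies 11.8 kcal/mol above the minimum at the product end of the path. For the whole step the calculation gives a reaction energy that comes to -21.3 kcal/mol in electronic energy between the minima at the two ends of the path at B3LYP-D3(BJ)/def2-SVP in the gas phase.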